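`CC/[CH:9]=[N+:4](/C)[O-:5].NC(=O)[CH:3]=[CH2:8]`

Student: How high is the barrier of this cycloaddition, and how does the number depend on the level at which it is evaluated?

Tutor: Start with the bonds. Two new bonds are needed: C9-C3 forms, and O5-C8 forms. Alongside them, C9-N4 drops to a single bond and C3-C8 drops to a single bond. The reacting molecules are `CC/[CH:9]=[N+:4](/C)[O-:5]`, in which C9 is doubly bonded to a positively charged N4 that carries the negatively charged O5, and `NC(=O)[CH:3]=[CH2:8]`, in which C3 bears the amide group and C8 is the methylene end. The ends of the C9, N4, O5 unit meet the two alkene carbons, so the product `CC[C@H:9]1[N:4](C)[O:5][CH2:8][C@@H:3]1C(N)=O` holds a ring made of one nitrogen, one oxygen and three carbons, with the ethyl group on C9 next to the amide group on C3. At the saddle point the reacting atoms form a ring of five atoms, and its shape is endo, with the amide carbonyl group s-cis to the reacting C3-C8 double bond.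

The saddle point and the minima on both sides were optimised at B3LYP-D3(BJ)/def2-SVP in the gas phase. The other levels are single points on those structures. What does going to each of them do to the barrier? And what does each level give for the barrier itself?

Before any energy, the convention: barriers are counted from the separated molecules; unless something else is named they are given in electronic energy, in the gas phase, at B3LYP-D3(BJ)/def2-SVP.

The shifts come before the barriers. Keeping the name of the functional and taking the other basis set, in electronic energy in the gas phase, the change from B3LYP-D3(BJ)/def2-SVP to B3LYP/6-31G(d)//B3LYP-D3(BJ)/def2-SVP raises the barrier, counted from the separated molecules, by 8.2 kcal/mol (this shift includes the effect of dropping the dispersion correction). Turning then to the remaining level, in electronic energy in the gas phase, the change from B3LYP-D3(BJ)/def2-SVP to ωB97M-V/def2-TZVP//B3LYP-D3(BJ)/def2-SVP raises the barrier, counted from the separated molecules, by 5.1 kcal/mol.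

Now the barriers themselves, in the same order of levels. For the approach of the two molecules to this saddle point, keeping the structures of the saddle point and of the minima on both sides as B3LYP-D3(BJ)/def2-SVP gave them, the barrier in electronic energy above the separated molecules in the gas phase is 2.8 kcal/mol at B3LYP-D3(BJ)/def2-SVP, 11.1 kcal/mol at B3LYP/6-31G(d) and 8.0 kcal/mol at ωB97M-V/def2-TZVP.

The reaction energies close the account, again level by level. At the geometry's own level the ring closure has a reaction energy in electronic energy between the separate, relaxed molecules of the two sides at B3LYP-D3(BJ)/def2-SVP in the gas phase that comes to -29.1 kcal/mol. The next level yields a reaction energy in electronic energy between the separate, relaxed molecules of the two sides at B3LYP/6-31G(d)//B3LYP-D3(BJ)/def2-SVP in the gas phase that comes to -22.8 kcal/mol. For the remaining level the calculation finds a reaction energy in electronic energy between the separate, relaxed molecules of the two sides at ωB97M-V/def2-TZVP//B3LYP-D3(BJ)/def2-SVP in the gas phase that comes to -32.2 kcal/mol.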